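At the reactant end of the path every bond stands as drawn, and the case can be read from the structures alone: `COC(=O)[CH:8]=[N+:9]=[N-:7].C[C:6]#[C:5]c1ccoc1>>COC(=O)[C@@H:8]1[N:9]=[N:7][C:5](c2ccoc2)=[C:6]1C`. The step drawn here, read from left to right, is a 1,3-dipolar cycloaddition of a diazo compound to an alkyne.

Take the diazo compound `COC(=O)[CH:8]=[N+:9]=[N-:7]` along its chain. C8 carries one hydrogen and the ester group and is drawn doubly bonded to N9, which bears the formal positive charge. N9 is in turn doubly bonded to the terminal atom N7, which bears the formal negative charge. The partner `C[C:6]#[C:5]c1ccoc1` is an internal alkyne: C6 carries a methyl group and C5 carries a furan ring.

The drawn product `COC(=O)[C@@H:8]1[N:9]=[N:7][C:5](c2ccoc2)=[C:6]1C` fixes which atoms must join. Two bonds form, C8-C6 and N7-C5, and they close a five-membered ring made up of C8, N9, N7, C5 and C6. C8-N9 drops to a single bond, and the carbon-carbon triple bond C6-C5 drops to a double bond. N9-N7 is drawn double on both sides of the arrow. The methyl group stays on C6, the furan ring on C5, and the ester group and the hydrogen on C8.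

Two matters remain open at this stage: the position of the transition state on the path and the height of the barrier. For all that comes next, here the level is B3LYP-D3(BJ)/def2-SVP in the gas phase, energies are told in electronic energy and a barrier is measured from the complex of the two partners, save where something else is named. Likewise, the bond orders are of Wiberg's kind, in the IAO basis and the charges are IAO charges.

Where along the path does the transition state lie? The transition state is reached at 33% of the stretch of the path in which the bonds change. How far have the bond changes come there? Judged by how far the bond changes have come at the transition state, 28% on average (under 40% early, over 60% late), the transition state is early; the per cent of the stretch says where it lies on the way, which is another measure. How high is the barrier? The calculation gives a barrier of 26.4 kcal/mol above the complex of the two partners, in electronic energy at B3LYP-D3(BJ)/def2-SVP in the gas phase. Beside it stands a barrier of 27.8 kcal/mol above the complex of the two partners, in electronic energy at ωB97M-V/def2-TZVP//B3LYP-D3(BJ)/def2-SVP in the gas phase. The path runs in one stage.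

In the optimised transition state the reacting atoms form a ring of five atoms, and its shape is s-trans: the carbonyl group on C8 has its oxygen on the side of its bond to C8 away from the double bond C8-N9. The bonds to read at this point are C8-C6 and N7-C5: 33% into the stretch of the path in which the bonds change, the electronic energy at B3LYP-D3(BJ)/def2-SVP in the gas phase stands at 26.4 kcal/mol above the complex of the two partners; C8-C6 is 2.26 Å long (bond order 0.29), N7-C5 is 2.25 Å long (0.28).

And what of C8-C6 and N7-C5 on the product side of the transition state? 99% into the stretch of the path in which the bonds change, the electronic energy at B3LYP-D3(BJ)/def2-SVP in the gas phase stands at 22.9 kcal/mol below the complex of the two partners; C8-C6 is 1.55 Å long (bond order 0.97), N7-C5 is 1.56 Å long (0.99). From the point at 99% of that stretch the energy has 12.8 kcal/mol yet to fall to the minimum at the product end of the path. The step has a reaction energy of -35.7 kcal/mol between the minima at the two ends of the path, in electronic energy at B3LYP-D3(BJ)/def2-SVP in the gas phase.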